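The bonds that have to be made and broken carry their atom labels in the reaction `[H]/N=[C:8](/[NH:4]CC=C)[CH3:7]>>C=CC[N:4]=[C:8]=N.[CH4:7]`. The steps of one class all share one pattern of changing bonds between the same elements; in this step a carbon-hydrogen bond forms, a carbon-carbon bond breaks, a hydrogen-nitrogen bond breaks and a carbon-nitrogen single bond becomes a double bond; the members are steps that start from one molecule, taken from two public data sets and computed anew. The class takes in which changing bonds share an atom and leaves out all else in a structure; in size the members go up to 9 non-hydrogen atoms. The reactant `[H]/N=[C:8](\[CH3:7])[NH:4]CC=C` is an amidine built around C8, a carbon that bears no hydrogen and has three neighbours. The methyl carbon C7 is one of them and carries three hydrogens. The second neighbour is an imine nitrogen, joined to C8 by a double bond and carrying one hydrogen of its own. The third neighbour is the amine nitrogen N4, joined to C8 by a single bond. N4 also bears the hydrogen H4 and an allyl group, which is attached through its methylene carbon and ends in a terminal carbon-carbon double bond. In one step, the N4-H4 bond breaks and the C7-C8 bond breaks. The new C7-H4 bond forms, and N4-C8 rises to a double bond. At the saddle point, the reacting atoms C7, H4, N4 and C8 form a ring of four atoms. One molecule gives two. With H4 as its fourth hydrogen, C7 is the carbon of methane, `C`. The other product, `C=CC[N:4]=[C:8]=N`, is an allyl carbodiimide: C8 now bears two nitrogens, each by a double bond, and N4 bears the allyl group and no hydrogen. Measured from the minimum at the reactant end of the path, the two barriers share one level, B3LYP-D3(BJ)/def2-SVP, which also gave geometries and harmonic frequencies; the gas counts as ideal, 1 atm, 298.15 K; in this class one molecule passes through the saddle point. Zero-point energy, thermal enthalpy and entropy all change on the way up; the first two changes, and minus the temperature times the third, make the electronic barrier a free energy of activation. -7.6 kcal/mol: that is the correction of this step, whose barrier is 92.3 kcal/mol in electronic energy and 84.7 kcal/mol in free energy. By itself the entropy term is -0.9 kcal/mol: on one molecule's way to the saddle point, translation and nearly all rotation stay as they were. Four in five of 163 counted steps of the class show a correction from -7.4 kcal/mol to -3.5 kcal/mol, median -5.2 kcal/mol; this step's correction lies under that range. A margin of 2.2 kcal/mol around the electronic barrier less 5.2 kcal/mol took in at least four in five of these steps: keep it for a further step. On this step the rule predicts 87.1 kcal/mol, the calculation finds 84.7 kcal/mol, 2.4 kcal/mol away, outside the margin.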